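I start at the reactant end, with nothing changed yet. Two molecules are in front of me. One is `C[C:1](=[C:6]=[O:7])[C-:9]=[NH2+]`. The other is `[CH:3]#[CH:5]`. I read the chain of atoms I care about in the larger partner. C9 is bonded to C1. C1 is bonded to C6. C6 carries O7 by a double bond. C1 also carries a methyl group. C9 carries the formal negative charge, and the nitrogen next to it carries the formal positive one. The small partner is just C3 and C5, joined by a triple bond, one hydrogen on each.

Now the product, `C[C:1]1=[C:9](N)[CH:3]=[CH:5][C:6]1=[O:7]`. I compare the connections. C9-C3 forms. C6-C5 forms. That links both ends of the three-carbon chain to the two carbons of the small partner. I count the ring: C1, C9, C3, C5, C6. Five atoms. The reacting atoms at the saddle point make the same ring of five.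

I go through the drawn bonds inside this ring. C9-C1 rises to a double bond. C5-C3 is triple at the start and double in the product. C6-C1 drops to a single bond. O7 stays outside the ring, on C6. The nitrogen ends as a plain amino group on C9.

So I know what changes. What is open? How high is the climb? Where on the path does the saddle point lie? Do the two new bonds close in one stage or in two? Which of them has come further at the top?

I need conventions before I take any number. For the energies: energies are given in electronic energy at B3LYP-D3(BJ)/def2-SVP in the gas phase, unless something else is named, and a barrier is counted from the complex of the two partners. For the bonds: charges are IAO charges and bond orders are Wiberg bond orders in the IAO basis.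

Now I walk the path. I begin at the start of the stretch and look at the two gaps, C9 to C3 and C6 to C5. The calculation finds that 1% into the stretch of the path in which the bonds change, the electronic energy at B3LYP-D3(BJ)/def2-SVP in the gas phase stands at 12.6 kcal/mol above the complex of the two partners; C9-C3 is 2.70 Å long (bond order 0.07), C6-C5 is 2.65 Å long (0.07).

Next I look for the top. The calculation finds that the transition state comes at 17% of the stretch of the path in which the bonds change. As for its character, judged by how far the bond changes have come, the transition state is early. The climb comes out as a 13.7 kcal/mol barrier in electronic energy above the complex of the two partners at B3LYP-D3(BJ)/def2-SVP in the gas phase. With the second method on the same geometries the calculation gives a 17.2 kcal/mol barrier in electronic energy above the complex of the two partners at ωB97M-V/def2-TZVP//B3LYP-D3(BJ)/def2-SVP in the gas phase.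

How do the two new bonds stand against each other at that top? By the calculation, C6-C5 and C9-C3 are about equally far along at the transition state. And the shape of the whole change? By the calculation, along the path the bonds change in one stage.

I go past the top. I want the midpoint of each new bond. The calculation finds that C6-C5 reaches half of its change at 46% of the stretch of the path in which the bonds change, and that C9-C3 reaches half of its change at 49% of that stretch.

One more stop, on the product side. I look again at the same two distances and at the energy there. The calculation finds that 75% into the stretch of the path in which the bonds change, the electronic energy at B3LYP-D3(BJ)/def2-SVP in the gas phase stands at -34.2 kcal/mol above the complex of the two partners; C9-C3 is 2.08 Å long (bond order 0.81), C6-C5 is 1.73 Å long (0.83).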